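`CC(C)[C:1]1=[CH:6][CH2:9][N:3]=[N:8][C@@H:7]1C>>CC(C)/[C:1]([CH:6]=[CH2:9])=[CH:7]\C.[N:3]#[N:8]`

`CC(=O)O[C:1]1=[CH:6][CH2:9][N:3]=[N:8][C@@H:7]1C>>CC(=O)O/[C:1]([CH:6]=[CH2:9])=[CH:7]\C.[N:3]#[N:8]`

The two reactions drawn here belong to one class: read from left to right, each is a retro-Diels-Alder loss of dinitrogen from a 3,6-dihydropyridazine to a diene.

The isopropyl member and the acetoxy member share one ring, a six-membered ring of four carbon atoms and two nitrogen atoms. Going round it, C1 carries a double bond to C6, C6 is joined to the methylene carbon C9, C9 to N3, N3 carries a double bond to N8, N8 is joined to C7, and C7 is joined to C1. C7 bears a methyl group and a hydrogen atom, and it is the one stereocentre of the ring. In both reactions C9-N3 breaks and C7-N8 breaks. In the same step C6-C1 drops to a single bond, C1-C7 rises to a double bond, C9-C6 rises to a double bond, and N8-N3 rises to a triple bond. The one group that is changed sits on C1: the isopropyl group, bonded through its central carbon atom, or the acetoxy group, bonded through its single-bonded oxygen atom. C1 belongs to neither breaking bond; it stands next to C7, the atom that loses its bond to N8. The products are dinitrogen and an open-chain diene, whose four-carbon chain runs C9, C6, C1, C7 and carries the changed group on C1 and the methyl group on C7.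

All barriers here are electronic energies in the gas phase; the energies at both levels rest on the geometries optimised at B3LYP-D3(BJ)/def2-SVP; two barriers that lie 1.0 kcal/mol or less apart count as too close to call; the two barriers have the same kind of zero: the reactant at its lowest located minimum.

For the isopropyl member the barrier at B3LYP-D3(BJ)/def2-SVP is 9.5 kcal/mol, for the acetoxy member it is 8.4 kcal/mol; the gap is 1.1 kcal/mol, and the lower barrier is the acetoxy member's.

The barriers at B3LYP-D3(BJ)/def2-TZVP are 8.1 kcal/mol for the isopropyl member and 6.7 kcal/mol for the acetoxy member; between the two lies a gap of 1.4 kcal/mol, the acetoxy member being the lower.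

The barriers move by -1.4 kcal/mol for the isopropyl member and by -1.7 kcal/mol for the acetoxy member between B3LYP-D3(BJ)/def2-SVP and B3LYP-D3(BJ)/def2-TZVP; the acetoxy member's barrier less the isopropyl member's makes a gap of -1.1 kcal/mol before the change and of -1.4 kcal/mol after, a move of 0.3 kcal/mol.

Taking the counted pairs of the class together, 315 pairs of 253 reactions, the median size of a barrier's move is 1.6 kcal/mol, that of a gap's move 0.3 kcal/mol; 0.7 kcal/mol or less is the move of eight gaps in ten; where the gap is called at B3LYP-D3(BJ)/def2-SVP, in 144 pairs, the order holds at B3LYP-D3(BJ)/def2-TZVP in 123, turns in none and is too close to call in 21; this pair is one of those counted.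

Turning to a further pair of the class, the gap at B3LYP-D3(BJ)/def2-SVP stands for the gap at B3LYP-D3(BJ)/def2-TZVP, give or take 0.7 kcal/mol in eight cases of ten; the barriers themselves move at least twice as far: 1.6 kcal/mol in the median against 0.3 kcal/mol; how true either level is lies outside these numbers.

For this pair the gap's move is 0.3 kcal/mol: within the 0.7 kcal/mol that covers eight cases of ten; the acetoxy member has the lower barrier at B3LYP-D3(BJ)/def2-SVP and at B3LYP-D3(BJ)/def2-TZVP alike: the order holds.

How often such an estimate holds was counted on some computed cases of the class; for further cases it may hold less often.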